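In the step `COC(OC)[S@@:1](=[O:7])[S:6][CH3:8]>>COC(OC)[S:1][OH:7].[S:6]=[CH2:8]`, which bonds change between which atoms, how far is the barrier corrected, and what margin belongs to a further step of its class?

The ring of reacting atoms at the saddle point has five members: S1, O7, H8, C8 and S6. The step drawn here, read from left to right, is a syn elimination of a thiosulfinate over five centres, giving a thiocarbonyl compound and a sulfenic acid. In the reactant `COC(OC)[S@@:1](=[O:7])[S:6][CH3:8]`, S1 is a stereocentre as drawn and carries a dimethoxymethyl group, the oxygen O7 through a drawn double bond, and S6. S6 links S1 to the methyl carbon C8, and H8 is one of the three hydrogens on C8. O7 is bonded to S1 alone. The S6-S1 bond breaks, and the H8-C8 bond breaks. The H8-O7 bond forms, while S1-O7 drops to a single bond and C8-S6 rises to a double bond. In the sulfenic acid `COC(OC)[S:1][OH:7]`, S1 now bears a hydroxyl group. In the thiocarbonyl compound `[CH2:8]=[S:6]`, C8 now bears two hydrogens and S6 is a terminal sulfur.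

The class here is one where one molecule passes through the saddle point; the barriers stand above the reactant at its lowest located minimum, and B3LYP-D3(BJ)/def2-SVP supplied energies, geometries and harmonic frequencies, for an ideal gas at 298.15 K and 1 atm. To reach a free energy of activation the electronic barrier is corrected for zero-point energy, for thermal enthalpy and, through minus the temperature times its change, for entropy. For this step the calculation gives 17.1 kcal/mol in electronic energy and 14.4 kcal/mol in free energy: its correction is -2.7 kcal/mol. The median of the corrections over 96 counted steps of this class is -3.2 kcal/mol; between -4.1 kcal/mol and -2.8 kcal/mol lie four of five; the step told here lies over that range. For a further step of the class: its electronic barrier less 3.2 kcal/mol, margin 0.9 kcal/mol: enough in at least four of five counted steps. For this step the median correction gives 13.9 kcal/mol, the computed barrier 14.4 kcal/mol: a gap of 0.5 kcal/mol, inside the margin; the margin is the longer of that range's two sides from the median, so a step beyond the end nearer the median can still lie inside it. A basis as small as def2-SVP describes oxidised sulfur poorly. On the same geometries the more reliable ωB97M-V/def2-TZVP gives this step an electronic barrier of 28.3 kcal/mol.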